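Note to self: groups on the reacting atoms first, straight off the drawing: `FC(F)/[CH:3]=[CH:5]/[CH:6]=[CH:1]/COC[CH:7]=[CH2:4]>>FC(F)[C@H:3]1[CH2:4][C@@H:7]2COC[C@H:1]2[CH:6]=[CH:5]1`. C3 bears the difluoromethyl group. C1 bears a methylene that leads through the ether oxygen and a second methylene to C7. C4 is a bare methylene end, and C5 and C6 carry only hydrogen. C3-C5 and C1-C6 are drawn double, C6-C5 is drawn single, and C7-C4 is drawn double. C1-C7 and C3-C4 form in this step. C6-C5 rises to a double bond, while C1-C6, C5-C3 and C7-C4 each drop to a single bond. The product as drawn is a six-membered carbocycle fused to a five-membered ring that holds the ether oxygen. The step drawn here, read from left to right, is an intramolecular Diels-Alder reaction. The saddle point studied here is the trans one.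

What would one guess from this drawing alone? The forecaster reasoned that the tether would hold C1 and C7 close. It thought C1-C7 would change before C3-C4, with the difluoromethyl group making C3 the weaker partner. The forecaster judged that unactivated partners and a twisted diene would both push the barrier up. The forecaster reasoned that two new sigma bonds made from two pi bonds would make the step strongly exothermic and that the transition state would sit central. One transition state and no intermediate were expected, so a single stage should carry the whole path.

Two conventions to keep straight. By bond order is meant the Wiberg bond order in the IAO basis. What follows is electronic energy at B3LYP-D3(BJ)/def2-SVP in the gas phase, with each barrier counted from the minimum at the reactant end of the path, wherever nothing else is named.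

Now the path, with C1-C7 and C3-C4 as the two bonds to watch. 4% of the way along the stretch of the path in which the bonds change, the electronic energy at B3LYP-D3(BJ)/def2-SVP in the gas phase lies 8.5 kcal/mol above the minimum at the reactant end of the path; C1-C7 measures 2.63 Å (bond order 0.06), C3-C4 measures 2.78 Å (0.06).

Where does the transition state lie? The transition state is reached at 48% of the stretch of the path in which the bonds change.

And how long are C1-C7 and C3-C4 at that point? 48% of the way along the stretch of the path in which the bonds change, the electronic energy at B3LYP-D3(BJ)/def2-SVP in the gas phase lies 17.0 kcal/mol above the minimum at the reactant end of the path; C1-C7 measures 2.17 Å (bond order 0.35), C3-C4 measures 2.32 Å (0.34). The blind forecast that the transition state would be central does not hold: at the transition state the two forming bonds stand, on average, at 35% of their change in bond order; under 40% counts as early and over 60% as late, so it is early; the per cent of the stretch measures something else, the place on the way.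

Next the height of the climb. The calculation puts it at a 22.0 kcal/mol barrier above the minimum at the reactant end of the path, in electronic energy at ωB97M-V/def2-TZVP//B3LYP-D3(BJ)/def2-SVP in the gas phase, beside a 17.0 kcal/mol barrier above the minimum at the reactant end of the path, in electronic energy at B3LYP-D3(BJ)/def2-SVP in the gas phase. The blind forecast of 27.0 kcal/mol for the barrier in electronic energy above the minimum at the reactant end of the path at B3LYP-D3(BJ)/def2-SVP in the gas phase turned out 10.0 kcal/mol too high.

Do C1-C7 and C3-C4 change together or one after the other? At the transition state, C1-C7 and C3-C4 are about equally far along. C1-C7 reaches half of its change at 56% of the stretch of the path in which the bonds change, and C3-C4 reaches half of its change at 58% of that stretch. The blind forecast that C1-C7 would change before C3-C4 along the path stays open: the calculation does not settle it.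

On the shape of the whole path, the forecast that the path would run in one stage holds: along the path the bonds change in one stage.

Back to the lengths of C1-C7 and C3-C4, at the last point worth noting down. 96% of the way along the stretch of the path in which the bonds change, the electronic energy at B3LYP-D3(BJ)/def2-SVP in the gas phase lies 20.1 kcal/mol below the minimum at the reactant end of the path; C1-C7 measures 1.61 Å (bond order 0.92), C3-C4 measures 1.77 Å (0.91). The point at 96% of that stretch is not the path's end: its energy stands 18.6 kcal/mol above the minimum at the product end of the path. Overall the calculation gives a reaction energy of -38.7 kcal/mol between the minima at the two ends of the path, in electronic energy at B3LYP-D3(BJ)/def2-SVP in the gas phase.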